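Look at the reactant with me, `CC(C)/[CH:5]=[CH:7]\[O:2][CH2:9]/[CH:4]=[CH:1]/C`. What sits on the reacting atoms? C5 carries an isopropyl group and is doubly bonded to C7, and C7 is bonded to O2. O2 is tied to the methylene carbon C9, C9 to C4, and C4 is doubly bonded to C1, which carries a methyl group. Now look at the product, `CC(C)[C@H:5]([C@H:1](C)[CH:4]=[CH2:9])[CH:7]=[O:2]`. C5-C1 forms and O2-C9 breaks. C7-O2 rises to a double bond, and you get an aldehyde. C9-C4 rises to a double bond, while C5-C7 drops to a single bond and C4-C1 drops to a single bond. At the transition state the reacting atoms form a ring of six atoms, in a chair shape.

How high is the barrier? And does that question have one answer? You need a convention to begin with: what follows is electronic energy at ωB97M-V/def2-TZVP on geometries from B3LYP-D3(BJ)/def2-SVP in the gas phase wherever nothing else is named, with each barrier counted from the reactant at its lowest located minimum. In that convention the saddle point shows a barrier in electronic energy above the reactant at its lowest located minimum at ωB97M-V/def2-TZVP//B3LYP-D3(BJ)/def2-SVP in the gas phase that comes to 33.5 kcal/mol.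

Now change the kind of energy, one move at a time. Zero-point energy is the vibrational energy that a molecule keeps even in its lowest vibrational state. With it included, you have a barrier in electronic energy with zero-point energy above the reactant at its lowest located minimum at ωB97M-V/def2-TZVP//B3LYP-D3(BJ)/def2-SVP in the gas phase that comes to 32.5 kcal/mol. What does the thermal correction do next? You arrive at a barrier in enthalpy above the reactant at its lowest located minimum at ωB97M-V/def2-TZVP//B3LYP-D3(BJ)/def2-SVP in the gas phase that comes to 31.9 kcal/mol. Next in line stands a barrier in free energy (harmonic, 1 atm) above the reactant at its lowest located minimum at ωB97M-V/def2-TZVP//B3LYP-D3(BJ)/def2-SVP in the gas phase that comes to 35.0 kcal/mol. As for the size of that move at the geometry's own level, going from electronic energy to free energy (harmonic, 1 atm) at B3LYP-D3(BJ)/def2-SVP in the gas phase raises the barrier, counted from the reactant at its lowest located minimum, by 1.4 kcal/mol. Treat the low modes the other way, and the calculation finds a barrier in free energy (low modes after Grimme, 1 atm) above the reactant at its lowest located minimum at ωB97M-V/def2-TZVP//B3LYP-D3(BJ)/def2-SVP in the gas phase that comes to 33.9 kcal/mol.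

Now keep the geometries and change the level. Side by side, the barrier in electronic energy above the reactant at its lowest located minimum in the gas phase, always with the saddle point and the minima on both sides as optimised at B3LYP-D3(BJ)/def2-SVP, comes to 27.4 kcal/mol at B3LYP-D3(BJ)/def2-SVP, 26.7 kcal/mol at B3LYP-D3(BJ)/def2-TZVP, 30.9 kcal/mol at PBE0-D3(BJ)/def2-SVP and 33.5 kcal/mol at ωB97M-V/def2-TZVP. What does the other basis set do? Set against B3LYP-D3(BJ)/def2-SVP, B3LYP-D3(BJ)/def2-TZVP//B3LYP-D3(BJ)/def2-SVP moves the barrier, counted from the reactant at its lowest located minimum, by 0.7 kcal/mol, which counts as about the same, both in electronic energy in the gas phase. And the other functional? Set against B3LYP-D3(BJ)/def2-SVP, PBE0-D3(BJ)/def2-SVP//B3LYP-D3(BJ)/def2-SVP raises the barrier, counted from the reactant at its lowest located minimum, by 3.4 kcal/mol, both in electronic energy in the gas phase.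

One item is left, the standard state. For the harmonic treatment, the computed result is a barrier in free energy (harmonic, 1 M) above the reactant at its lowest located minimum at ωB97M-V/def2-TZVP//B3LYP-D3(BJ)/def2-SVP in the gas phase that comes to 35.0 kcal/mol.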